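`CC(=O)OC[C:4](=[C:10]=[O:3])[C:8](C)=[O:2].[CH2:1]=[O:9]`

Three groups sit on C4 in the reaction `CC(=O)OC[C:4](=[C:10]=[O:3])[C:8](C)=[O:2].[CH2:1]=[O:9]>>CC(=O)OC[C:4]1=[C:8](C)[O:2][CH2:1][O:9][C:10]1=[O:3]`: the acetoxymethyl group, attached through its methylene carbon; the acetyl group, attached through its carbonyl carbon C8; and the ketene carbon C10, joined to C4 by a double bond. The step drawn here, read from left to right, is a [4+2] cycloaddition of an alpha-oxoketene with a carbonyl compound to a 1,3-dioxin-4-one. In `CC(=O)OC[C:4](=[C:10]=[O:3])[C:8](C)=[O:2]`, C10 carries two double bonds, one to C4 and one to O3, and bears no further substituent. C8 carries a methyl group and a double bond to O2. The atoms O2, C8, C4 and C10 make up an unbranched chain of four, with a double bond at O2-C8, a double bond at C4-C10 and a single bond at C8-C4 between them. The ester group of the acetoxymethyl substituent lies outside the bond changes. The partner `[CH2:1]=[O:9]` is formaldehyde: a methylene carbon C1 with two hydrogens, joined by a double bond to O9. Two new bonds form, and each joins an end of the chain to an end of formaldehyde. O2-C1 links the acetyl oxygen to the methylene carbon, and C10-O9 links the ketene carbon to the formaldehyde oxygen. No bond breaks. O2-C8 drops to a single bond, C4-C10 drops to a single bond, and C1-O9 drops to a single bond, while C8-C4 rises to a double bond. The product `CC(=O)OC[C:4]1=[C:8](C)[O:2][CH2:1][O:9][C:10]1=[O:3]` holds a new six-membered ring of O2, C1, O9, C10, C4 and C8: C1 is a methylene group between two ring oxygens, C10 is a carbonyl carbon bearing O3 and O9, and the ring double bond C8-C4 bears the methyl group on C8 and the acetoxymethyl group on C4. Both barriers count from the separated molecules, at B3LYP-D3(BJ)/def2-SVP in the gas phase, with geometries and harmonic frequencies of that level; in this class two molecules meet at the saddle point. Vibrations keep half a quantum each even at absolute zero: the zero-point energy; its change on the way to the saddle point goes into the barrier. 2.7 kcal/mol in electronic energy, 5.0 kcal/mol with zero-point energy: a correction of +2.3 kcal/mol. 66 reactions of the class are counted: their median correction is +1.8 kcal/mol, and four of five run from +1.4 kcal/mol to +2.2 kcal/mol. A margin of 0.4 kcal/mol around the electronic barrier plus 1.8 kcal/mol took in at least four in five of these reactions: keep it for a further reaction. Here: 2.7 kcal/mol plus 1.8 kcal/mol makes 4.5 kcal/mol, against 5.0 kcal/mol computed: 0.5 kcal/mol apart, outside the margin.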